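`C[C:6]1=[C:7](Br)[C:5](=[O:8])[C:10](=[O:3])[O:9]1>>C[C:6]([C:7](Br)=[C:5]=[O:8])=[O:9].[C-:10]#[O+:3]`

`C[C:6]1=[C:7](C(F)(F)F)[C:5](=[O:8])[C:10](=[O:3])[O:9]1>>C[C:6]([C:7](C(F)(F)F)=[C:5]=[O:8])=[O:9].[C-:10]#[O+:3]`

Each of the two reactions drawn here, read from left to right, is a loss of carbon monoxide from a furan-2,3-dione to an alpha-oxoketene.

The bromo member and the trifluoromethyl member share the same core: a five-membered ring with one oxygen in it, two carbonyl groups side by side, a carbon-carbon double bond and a methyl group. Going round the ring by label, O9 is joined to C10, which carries O3 as its carbonyl oxygen. C10 is joined to C5, which carries O8. C5 is joined to C7, and C7 is double-bonded to C6, which holds the methyl group and is bonded to O9. In both members two bonds break, O9-C10 and C10-C5. Both breaks sit on C10, so C10 leaves with O3 as carbon monoxide. In the piece that stays, O9-C6 rises to a double bond, C5-C7 rises to a double bond and C7-C6 drops to a single bond; in the piece that leaves, C10-O3 rises to a triple bond. The ring is now an open chain: C6 is a ketone carbon bearing the methyl group, and C5 is the ketene carbon bearing O8. The members differ in the group on C7: a bromine atom in the bromo member, a trifluoromethyl group in the trifluoromethyl member. C7 is neither end of a breaking bond. It stands next to C5, which gives up its bond to C10. The group stays on C7 in the alpha-oxoketene, and carbon monoxide is the second product.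

The energies in both media rest on the geometries optimised in the gas phase; the zero of both barriers is the reactant at its lowest located minimum; the barriers are told in electronic energy, all of them at B3LYP-D3(BJ)/def2-SVP; gaps of 1.0 kcal/mol or less are left uncalled.

In the gas phase one finds a barrier of 30.3 kcal/mol for the bromo member and of 28.3 kcal/mol for the trifluoromethyl member; the gap is 2.0 kcal/mol, and the lower barrier is the trifluoromethyl member's.

In a conductor-like polarizable continuum model of acetonitrile the calculation gives 34.0 kcal/mol for the bromo member and 32.4 kcal/mol for the trifluoromethyl member; the gap is 1.6 kcal/mol, and the lower barrier is the trifluoromethyl member's.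

Between the gas phase and the conductor-like model of acetonitrile the two barriers move by +3.7 kcal/mol (the bromo member) and +4.1 kcal/mol (the trifluoromethyl member); the gap between the two, counted as the trifluoromethyl member's barrier less the bromo member's, changes from -2.0 kcal/mol to -1.6 kcal/mol, by 0.4 kcal/mol.

Taking the counted pairs of the class together, 345 pairs of 238 reactions, the same change of medium moves a barrier by 3.0 kcal/mol in the median and a pair's gap by 0.4 kcal/mol, sizes without sign; eight of ten gaps move by 0.9 kcal/mol or less; 196 of the pairs have a gap that is called in the gas phase: in the conductor-like model of acetonitrile the order is kept in 183 of these, turned round in none and too close to call in 13; this pair is among those counted.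

Where a further pair of the class comes in, what the gap is in the gas phase serves as the estimate in the conductor-like model of acetonitrile, and 0.9 kcal/mol is what eight of ten keep within; a single barrier is another matter: its median move, 3.0 kcal/mol, is at least twice the gap's, 0.4 kcal/mol; these numbers leave aside how near the continuum model comes to the truth.

Worked on this pair: a move of 0.4 kcal/mol, within the 0.9 kcal/mol that eight of ten keep; the pair's order holds: the trifluoromethyl member has the lower barrier in the gas phase and in the conductor-like model of acetonitrile.

How often such an estimate holds was counted on some computed cases of the class; for further cases it may hold less often.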